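`C[CH:3]=[N+:7]=[N-:8].c1ccc([N:4]=[C:2]=[S:5])cc1`

On the diazo side, C3 bears a methyl group and one hydrogen and is doubly bonded to N7, which carries a formal positive charge. N8, at the end of that chain, carries a formal negative charge and is doubly bonded to N7. On the other side, C2 is the central carbon of the isothiocyanate group, doubly bonded to both S5 and N4. N4 bears the phenyl ring, and S5 is the terminal atom of the group. As drawn, the step is `C[CH:3]=[N+:7]=[N-:8].c1ccc([N:4]=[C:2]=[S:5])cc1>>C[C@H:3]1[N:7]=[N:8]/[C:2](=[N:4]\c2ccccc2)[S:5]1`. Two bonds form, C3-S5 and N8-C2, and the product has a five-membered ring of C3, N7, N8, C2 and S5. The methyl group stays on C3, and N4 with its phenyl ring stands outside the ring. C3-N7 drops to a single bond, and S5-C2 drops to a single bond. The step drawn here, read from left to right, is a 1,3-dipolar cycloaddition of a diazo compound to an isothiocyanate. This way round at the carbon-sulfur double bond is one of several ways in which these two partners could add: at either double bond of the isothiocyanate group, and either way round at each; calculation alone does not settle which way such partners take in an experiment.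

The saddle point and the minima on both sides were optimised at B3LYP-D3(BJ)/def2-SVP, and every other level named below is a single-point energy on those same structures. How high is the barrier at the geometry's own level? By how much does the number differ at each of the other levels? Unless the sentence names something else, read every energy as electronic energy at B3LYP-D3(BJ)/def2-SVP in the gas phase and every barrier as measured from the separated molecules. Two of the three further levels use one basis set, and the third keeps the basis set of the geometry's own level. For the opening member of the pair, in electronic energy in the gas phase, the change from B3LYP-D3(BJ)/def2-SVP to M06-2X/def2-TZVP//B3LYP-D3(BJ)/def2-SVP raises the barrier, counted from the separated molecules, by 4.8 kcal/mol. For its partner, in electronic energy in the gas phase, the change from B3LYP-D3(BJ)/def2-SVP to ωB97M-V/def2-TZVP//B3LYP-D3(BJ)/def2-SVP raises the barrier, counted from the separated molecules, by 2.2 kcal/mol. For the third level, in electronic energy in the gas phase, the change from B3LYP-D3(BJ)/def2-SVP to ωB97X-D/def2-SVP//B3LYP-D3(BJ)/def2-SVP raises the barrier, counted from the separated molecules, by 3.9 kcal/mol. What, then, are the barriers themselves? Level after level on the same structures (the saddle point and the minima on both sides, from B3LYP-D3(BJ)/def2-SVP), the barrier in electronic energy above the separated molecules in the gas phase reads 17.8 kcal/mol at B3LYP-D3(BJ)/def2-SVP, 22.6 kcal/mol at M06-2X/def2-TZVP, 20.0 kcal/mol at ωB97M-V/def2-TZVP and 21.7 kcal/mol at ωB97X-D/def2-SVP.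

With the ring closed in the product, what energy separates the two sides of the step? The geometry's own level assigns the step a -13.8 kcal/mol reaction energy between the separate, relaxed molecules of the two sides, in electronic energy at B3LYP-D3(BJ)/def2-SVP in the gas phase. The same structures then carry a -15.6 kcal/mol reaction energy between the separate, relaxed molecules of the two sides, in electronic energy at M06-2X/def2-TZVP//B3LYP-D3(BJ)/def2-SVP in the gas phase. Next comes a -20.4 kcal/mol reaction energy between the separate, relaxed molecules of the two sides, in electronic energy at ωB97M-V/def2-TZVP//B3LYP-D3(BJ)/def2-SVP in the gas phase. The series closes with a -17.0 kcal/mol reaction energy between the separate, relaxed molecules of the two sides, in electronic energy at ωB97X-D/def2-SVP//B3LYP-D3(BJ)/def2-SVP in the gas phase.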